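Both paths start from one and the same molecule, `COC(=O)C[C@@]1(C(F)(F)F)CC(=O)O1`, and a sceptic begins by checking what that molecule actually contains. Its ring has four atoms: three carbons and one oxygen. With the reacting atoms labelled it is written `COC(=O)C[C@@:3]1(C(F)(F)F)[CH2:1][C:8](=O)[O:9]1`. C3 carries the trifluoromethyl group and a methylene chain that ends in the ester group. C1 is the methylene of the ring, C8 is the ring carbon with the doubly bonded oxygen, and O9 is the ring oxygen, joined to both C8 and C3.

Four bonds hold this ring together, and both paths take it apart into two molecules. Each path breaks two ring bonds that share no atom, and no bond forms between atoms that were apart. What has to be known, then, is which pair goes.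

The loss of carbon dioxide path is `COC(=O)C[C@@:3]1(C(F)(F)F)[CH2:1][C:8](=O)[O:9]1>>COC(=O)C[C:3](C(F)(F)F)=[CH2:1].O=[C:8]=[O:9]`. In it C1-C8 breaks, C3-O9 breaks, C1-C3 rises to a double bond and O9-C8 rises to a double bond. Its products are `C=C(CC(=O)OC)C(F)(F)F` and `O=C=O`.

The loss of a ketene path is `COC(=O)C[C@@:3]1(C(F)(F)F)[CH2:1][C:8](=O)[O:9]1>>COC(=O)C[C:3](C(F)(F)F)=[O:9].O=[C:8]=[CH2:1]`. Here C1-C3 breaks, O9-C8 breaks, C1-C8 rises to a double bond and C3-O9 rises to a double bond. Its products are `COC(=O)CC(=O)C(F)(F)F` and `C=C=O`. Each bond broken on one path is a bond kept on the other.

Before the fork can be judged, the terms need fixing: charges are IAO charges and bond orders are Wiberg bond orders in the IAO basis, at B3LYP-D3(BJ)/def2-SVP. Then the open questions can be put one at a time. How far has each breaking bond come at its transition state? How high is each barrier? What differs in the charges on the ring atoms?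

Take the bonds. Two bonds are breaking at each saddle point, and nothing in the drawings tells whether they go evenly. C3-O9 is further along than C1-C8 at the transition state of the loss of carbon dioxide path. Turning to the other pair of bonds, at the transition state of the loss of a ketene path, O9-C8 is further along than C1-C3. Where do these saddle points stand on the way from reactant to products? The transition state is late in both paths. Do the two paths part in how far the breaking bonds have come overall? The two paths are about the same in the mean share of their change in bond order that the two breaking bonds have made and the synchronicity, all at the transition state.

No energy has been named yet, and a comparison of energies means nothing until its convention is fixed. Unless something else is named, an energy here is an electronic energy at ωB97M-V/def2-TZVP on geometries from B3LYP-D3(BJ)/def2-SVP in the gas phase, and a barrier is counted from the reactant at its lowest located minimum. Do the products of each path end below the reactant or above it? The reaction energy in electronic energy between the separate, relaxed molecules of the two sides at ωB97M-V/def2-TZVP//B3LYP-D3(BJ)/def2-SVP in the gas phase on the loss of carbon dioxide path, -7.4 kcal/mol, is lower than that on the loss of a ketene path, 36.0 kcal/mol.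

A reaction energy speaks only of the two ends of a path, and the sceptic still wants the height in between. How high does each saddle point stand above the shared reactant? From the loss of a ketene path to the loss of carbon dioxide path the barrier in electronic energy above the reactant at its lowest located minimum at ωB97M-V/def2-TZVP//B3LYP-D3(BJ)/def2-SVP in the gas phase goes down by 9.1 kcal/mol, from 56.0 kcal/mol to 46.9 kcal/mol. On these numbers, the loss of carbon dioxide path is favoured over the loss of a ketene path, of the paths computed. And at the level that supplied the geometries? The barrier in electronic energy above the reactant at its lowest located minimum at B3LYP-D3(BJ)/def2-SVP in the gas phase on the loss of a ketene path, 55.3 kcal/mol, is higher than that on the loss of carbon dioxide path, 41.3 kcal/mol.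

Barriers leave open what differs between the two saddle points, and the charges are the next thing to inspect. How much negative charge sits on O9, the atom that stands in a breaking bond on each path? The charge on O9 at the transition state of the loss of a ketene path, -0.57 e, is more negative than that at the transition state of the loss of carbon dioxide path, -0.51 e. And on C8, the carbon that leaves in the smaller fragment on either path? The charge on C8 at the transition state of the loss of a ketene path, 0.55 e, is more negative than that at the transition state of the loss of carbon dioxide path, 0.60 e. C3 remains, the carbon that keeps the trifluoromethyl group and the ester chain on both paths. The charge on C3 at the transition state of the loss of a ketene path, 0.30 e, is more positive than that at the transition state of the loss of carbon dioxide path, 0.19 e.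

Does the charge on C3 at the transition state go along with the barrier here?

In this pair the lower barrier in electronic energy above the reactant at its lowest located minimum at ωB97M-V/def2-TZVP//B3LYP-D3(BJ)/def2-SVP in the gas phase goes with the less positive charge on C3 at the transition state.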